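Bonds to make and break in `CC(=O)[N-:3]/[N+:4](C)=[N:8]/C1CC1.C[CH:2]=[CH2:7]>>CC(=O)[N:3]1[N:4](C)[N:8](C2CC2)[CH2:7][C@@H:2]1C`: N8-C7 forms, N3-C2 forms, N8-N4 drops to a single bond, and C7-C2 drops to a single bond. No bond breaks outright.

Now the structures, atom by atom. The nitrogen compound is a chain of three nitrogens: N3, N4 and N8. N3 carries the acetyl group and a formal negative charge. N4 stands in the middle of the chain, carries a methyl group and a formal positive charge, and is double-bonded to N8. N8 carries the cyclopropyl group. The two formal charges sit on neighbouring atoms, and the molecule as a whole is neutral. Propene brings C2 and C7: C2 is the alkene carbon with the methyl group, and C7 is the methylene end.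

Careful with the pairing, it is easy to swap when redrawing. N8 ends up on the methylene carbon C7, and N3 ends up on the methyl-bearing carbon C2. Both ends of the nitrogen chain are tied to the two alkene carbons, so a five-membered ring closes, running N3, N4, N8, C7, C2.

Check the product atom by atom. N3 has single bonds to the acetyl carbon, N4 and C2. N4 has single bonds to N3, N8 and its methyl group. N8 has single bonds to N4, C7 and the cyclopropyl group. No formal charge remains as drawn. C2 is a stereocentre in the product, drawn with one configuration. No hydrogen moves, the three-membered ring of the cyclopropyl group stays as it is, and so does the carbon-oxygen double bond of the acetyl group.

All of this happens in one step, through one transition state of exo shape. What does it cost to reach that saddle point?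

Each number in a solvent rests on single points at the gas-phase geometries, in electronic energy at B3LYP-D3(BJ)/def2-SVP, and is set against the gas phase; the barrier is counted from the complex of the two partners; up to 0.5 kcal/mol counts as about the same. The calculation gives the exo saddle point a barrier of 14.6 kcal/mol in the gas phase. In the conductor-like model acetonitrile raises the barrier by 1.8 kcal/mol and toluene raises it by 1.0 kcal/mol. In SMD acetonitrile raises the barrier by 1.7 kcal/mol and toluene raises it by 0.7 kcal/mol. For each solvent the two continuum models, the conductor-like one and SMD, give barriers within 0.5 kcal/mol of each other. Charges are IAO charges. The labelled atoms are the chain nitrogens N3, N4 and N8 and the alkene carbons C2 and C7; at them N8-C7 and N3-C2 form, N8-N4 drops to a single bond and C7-C2 drops to a single bond. The labelled atoms bear 0.27 e less charge, whatever its sign, at the transition state than at the reactant end of the path. Of every 100 steps computed alike whose labelled atoms bear over 0.10 e less charge, signs aside, at the transition state, acetonitrile in the conductor-like model lowers the barrier in 31, leaves it about the same in 35 and raises it in 34: this step is one of the 34 with the higher barrier; in SMD acetonitrile raises this step's barrier.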